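In `O=c1o[cH:7][cH:2][cH:5][c:8]1C(F)(F)F.c1ccc([C:6]#[CH:1])nc1>>O=C1O[C@@H:7]2[CH:2]=[CH:5][C@@:8]1(C(F)(F)F)[C:6](c1ccccn1)=[CH:1]2` the bonds to be made are C8-C6 and C7-C1, and those that change without breaking are C5-C2, C8-C5, C2-C7 and C6-C1. As drawn, from left to right, this step is a Diels-Alder reaction of a 2-pyrone with an alkyne. The pyrone is a six-membered ring of five carbon atoms and one oxygen atom, with a carbonyl group on the carbon next to that oxygen. Its diene is the chain of C7, C2, C5 and C8. C7 is bonded to the ring oxygen and carries a hydrogen; C2 and C5 each carry a hydrogen; C8 carries the trifluoromethyl group and is bonded to the carbonyl carbon. The alkyne is a terminal one: C1 carries a hydrogen, and C6 carries a pyridine ring, attached through the ring carbon next to the pyridine nitrogen. As drawn, the new bonds join C8, the diene end with the trifluoromethyl group, to C6, the alkyne carbon with the pyridine ring, and C7, the diene end with the ring oxygen, to C1. Within the diene, C8-C5 drops to a single bond, C2-C7 drops to a single bond, and C5-C2 rises to a double bond. The triple bond C6-C1 becomes a double bond. The product is a bridged bicycle with a new ring of six carbon atoms that holds two double bonds. C7 and C8 are now its bridgeheads and stereocentres, linked by a third bridge, the carbonyl carbon and ring oxygen of the former pyrone. On geometries from B3LYP-D3(BJ)/def2-SVP throughout: electronic energies in the gas phase, with barriers from the separated molecules. +8.5 kcal/mol: by so much this step's barrier moves from B3LYP-D3(BJ)/def2-SVP, 14.2 kcal/mol, to ωB97M-V/def2-TZVP, 22.7 kcal/mol. That move has a median of +4.7 kcal/mol in its class (77 steps computed alike) and runs from +4.0 kcal/mol to +8.1 kcal/mol in eight of ten: this step lies over the upper end of that span. Add the class's median to a barrier at B3LYP-D3(BJ)/def2-SVP: in eight of ten or more of these steps the sum lay within 3.4 kcal/mol of the barrier at ωB97M-V/def2-TZVP; on a next step of the class allow for as much. For this step the sum is 18.9 kcal/mol and the barrier at ωB97M-V/def2-TZVP 22.7 kcal/mol: 3.8 kcal/mol apart, outside the allowance; with nothing added the two barriers lie 8.5 kcal/mol apart; this step is itself among the 77 steps counted.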